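`C[Si](C)(C)[N:4]=[N+:7]=[N-:8].COC[CH:6]=[CH2:5]>>COC[C@H:6]1[N:8]=[N:7][N:4]([Si](C)(C)C)[CH2:5]1`

`CC(C)(C)[N:4]=[N+:7]=[N-:8].COC[CH:6]=[CH2:5]>>COC[C@H:6]1[N:8]=[N:7][N:4](C(C)(C)C)[CH2:5]1`

Each of the two reactions drawn here, read from left to right, is a 1,3-dipolar cycloaddition of an azide to an alkene.

One change separates the two structures: the trimethylsilyl member carries a trimethylsilyl group on N4 of the azide, and the tert-butyl member carries a tert-butyl group there. Note for later: the atom attached to N4 is silicon in the trimethylsilyl member and a quaternary carbon in the tert-butyl member, and in each case that atom bears three methyl groups. The rest of the drawings is identical. The azide chain runs N4, N7, N8, with a formal plus on N7 and a formal minus on N8. The partner in both members is allyl methyl ether, a terminal alkene: C5 is the methylene end, and C6 is the inner carbon, which bears the methoxymethyl arm. Two bonds form, N4-C5 and N8-C6. No atom-to-atom link is lost, but N4-N7 drops to a single bond and C5-C6 drops to a single bond. So the changed group sits directly on a reacting atom: N4 is one of the two azide atoms that take a new bond. Both products are neutral five-membered rings, triazolines, with ring atoms N4, N7, N8, C6 and C5. The changed group is on ring atom N4, and the methoxymethyl arm is on C6, drawn as a stereocentre.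

Both media are asked on one set of geometries, optimised in the gas phase; electronic energy and the level B3LYP-D3(BJ)/def2-SVP hold for every barrier here; gaps of 1.0 kcal/mol or less are left uncalled; the two barriers have one kind of zero: the separated molecules.

In the gas phase the barrier is 16.6 kcal/mol for the trimethylsilyl member and 14.3 kcal/mol for the tert-butyl member: the tert-butyl member has the lower one, by 2.3 kcal/mol.

The trimethylsilyl member comes to a barrier of 17.3 kcal/mol in a conductor-like polarizable continuum model of toluene, the tert-butyl member to one of 14.9 kcal/mol, a gap of 2.4 kcal/mol with the tert-butyl member as the lower.

With the change of medium the trimethylsilyl member's barrier moves by +0.7 kcal/mol and the tert-butyl member's by +0.6 kcal/mol; the gap between the two, counted as the tert-butyl member's barrier less the trimethylsilyl member's, changes from -2.3 kcal/mol to -2.4 kcal/mol, by 0.1 kcal/mol.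

Among 490 counted pairs that 505 reactions of the class form, by size, the median move is 0.8 kcal/mol for a barrier and 0.3 kcal/mol for a gap, and eight gaps of ten move by 0.6 kcal/mol or less; where the gap is called in the gas phase, in 278 pairs, the order holds in the conductor-like model of toluene in 253, turns in none and is too close to call in 25; this pair is one of those counted.

For a further pair of this class, carry the gap over from the gas phase to the conductor-like model of toluene unchanged and allow 0.6 kcal/mol, which covers eight cases of ten; a single barrier is another matter: its median move, 0.8 kcal/mol, is at least twice the gap's, 0.3 kcal/mol; the 0.6 kcal/mol comes from the spread of the gaps' moves and holds nothing of the error of the continuum model.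

Here the gap moves by 0.1 kcal/mol and so lies within the 0.6 kcal/mol that eight of ten keep; the pair's order holds: the tert-butyl member has the lower barrier in the gas phase and in the conductor-like model of toluene.

How often such an estimate holds was counted on some computed cases of the class; for further cases it may hold less often.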